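`C=[CH:5][OH:6].CC(O)[C:7](N)=[O:1]`

The forecaster pictured the four atoms C5, O6, C7 and O1 as one small ring of exchanging bonds.

What do the drawn structures say? The reactants are the enol `C=[CH:5][OH:6]` and the amide `CC(O)[C:7](N)=[O:1]`, and the product is `C=[CH:5][O:1][C:7](N)(C(C)O)[OH:6]`. In the enol, O6 is a hydroxyl oxygen bonded to the vinyl carbon C5. In the amide, C7 carries the amino group, the carbon with the secondary alcohol, and a double bond to O1. In the product, O6 sits on C7 as a hydroxyl group, and O1 bridges C7 and C5. The bonds C7-O6 and O1-C5 form, C5-O6 breaks, and C7-O1 drops to a single bond. The hydrogen on O6 stays on O6.

How high did the forecaster think the barrier would be? The forecaster reasoned that no proton moves and that nothing would therefore ease the four-membered ring. It reasoned that O6 would push its lone pair toward C7 and that O1 would push toward C5. The forecaster judged C5 a poor acceptor, since to the forecaster it belonged to an electron-rich double bond. An exchange of this kind was expected to be disfavoured by its orbitals. The forecaster thought that breaking a strong bond between a vinyl carbon and oxygen would cost much without anything to steady the charges. The amino group was expected to weaken the pull of C7 and to add to the cost. The neighbouring alcohol might help, but the forecaster thought that this would change nothing essential.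

How long did it think the forming bonds would be? Both were expected to be partly made at the transition state. The forecaster reasoned that C7-O6 would be the shorter of the two, because it thought C7 the better acceptor and mistook O6 for the better nucleophile, though the amide oxygen O1 is more nucleophilic than the enol oxygen.

Where did it think the transition state would lie between the two sides? The forecaster concluded that it would be central.

The RGD1 data set gives the saddle point and the energies: electronic energies at B3LYP-D3/TZVP in the gas phase, each side as the set optimised it, each molecule on its own. Ours, on the set's geometries, are the bond orders (Wiberg, IAO basis) and the IAO charges, at B3LYP-D3(BJ)/def2-SVP. The set assigned the saddle point to this reaction with a trained classifier, and it reports no path followed from it at a DFT level.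

What does the ring look like at the saddle point? The reacting atoms form a ring of four atoms there. The optimised structure has a C7-O6 distance of 1.65 Å at the transition state. On this bond, the forecast of 1.90 Å for C7-O6 is 0.25 Å longer than the calculated value.

What of the other new bond? The same structure shows an O1-C5 distance of 1.78 Å. The forecast of 2.00 Å for O1-C5 is 0.22 Å longer than the calculated value. The breaking bond closes the ring, with a C5-O6 distance of 1.74 Å.

How far has each bond come in bond order? Among the forming bonds, C7-O6 has made 62% of its change in bond order, and O1-C5 has made 48% of its change in bond order. For the breaking bond, C5-O6 has made 49% of its change in bond order. The former carbonyl appears as C7-O1 with a bond order of 1.14. Over the ring, on average the three forming and breaking bonds stand at 53% of their change in bond order. As to the position between the two sides: the blind forecast that the transition state would be central holds: this is a central transition state.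

How do the two sides compare in energy? The data set reports a reaction energy that comes to 5.2 kcal/mol. For the way back it has a reverse barrier above the product that comes to 63.0 kcal/mol.

How high is the climb in the forward direction? The calculation finds a barrier above the separate reactants that comes to 68.2 kcal/mol. Set against that number, the blind forecast of 55.0 kcal/mol for the barrier lies 13.2 kcal/mol under the calculated value.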